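What price does this molecule charge for moving one hydrogen? Here is the step: `CC(C)/[C:9](=[C:6](\C)[CH-:2][N+:1]#[C:7]C)[CH3:4]>>CC(C)[C:9](/[C:6](C)=[CH:2]\[N:1]=[CH:7]\C)=[CH2:4]`.

The step drawn here, read from left to right, is a [1,6] shift of hydrogen from a methyl group, cis to the dipole on the far carbon of the vinyl group, to the nitrile carbon of a C-vinyl nitrile ylide, giving a 2-azatriene.

I start with the left side. C9 carries an isopropyl group and the methyl carbon C4, and C9 is double-bonded to C6. C6 carries a methyl group and C2. C2 is bonded to N1. C2 bears the formal minus charge and N1 the formal plus charge. The nitrile carbon C7 carries a methyl group.

Now the right side. The former H4 sits on C7, and C4 is a methylene end. So H4-C4 breaks and H4-C7 forms. C4-C9 rises to a double bond, C9-C6 drops to a single bond, C6-C2 rises to a double bond, and N1-C7 drops from a triple to a double bond.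

I have three open questions. How stretched are the two bonds to H4 at the saddle point? Which of them has come further? Where does the saddle point lie between the two ends?

I take the geometry next. The optimised structure has H4-C7 at 1.44 Å and H4-C4 at 1.29 Å at the transition state. Against that, I set H4-C4 measuring 1.11 Å at the reactant end of the path and H4-C7 measuring 1.11 Å at the product end of the path.

For progress I need bond orders, and I fix the convention here: charges are IAO charges and bond orders are Wiberg bond orders in the IAO basis, at B3LYP-D3(BJ)/def2-SVP. At the transition state, H4-C4 and H4-C7 are about equally far along. The two forming and breaking bonds have made 41% of their change in bond order on average at the transition state. The transition state is central, and the path has a single stage.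

What about the carbon chain between C4 and C2? The saddle point shows C4-C9 with a bond order of 1.25 at the transition state, C6-C2 with a bond order of 1.29 and C9-C6 with a bond order of 1.48.

Does H4 change its charge in transit? I compare H4 with a charge of 0.13 e at the reactant end of the path with H4 with a charge of 0.12 e at the transition state.

Now for the price. What follows is electronic energy at ωB97M-V/def2-TZVP on geometries from B3LYP-D3(BJ)/def2-SVP in the gas phase, with each barrier counted from the reactant at its lowest located minimum, wherever nothing else is named. The calculation gives a barrier of 14.4 kcal/mol above the reactant at its lowest located minimum, in electronic energy at ωB97M-V/def2-TZVP//B3LYP-D3(BJ)/def2-SVP in the gas phase.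

Where does the step end? It closes with a reaction energy that comes to -27.5 kcal/mol between the reactant and the product, each at its lowest located minimum, in electronic energy at ωB97M-V/def2-TZVP//B3LYP-D3(BJ)/def2-SVP in the gas phase.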